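Which bonds have to be made and broken in `O=C[C:6](CCC/[CH:1]=[CH:3]/[CH:9]=[CH2:4])=[CH2:5]>>O=C[C@@:6]12CCC[C@@H:1]1[CH:3]=[CH:9][CH2:4][CH2:5]2`: C4-C5 and C1-C6 alone, or others as well?

The step drawn here, read from left to right, is an intramolecular Diels-Alder reaction.

What is the molecule on the left? It is one open chain. At one end, C1, C3, C9 and C4 stand in a row as a conjugated diene, with double bonds C3-C1 and C4-C9 and with C4 as a methylene end. At the other end, C6 carries a formyl group and is double-bonded to C5, a second methylene end. Three methylene groups link C6 to C1.

What is the molecule on the right? It is a bicycle, a six-membered ring fused to a five-membered ring. The new bond C1-C6 is the edge that the two rings share, and the new bond C4-C5 lies in the six-membered ring alone.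

What happens to the old double bonds? C4-C9 drops to a single bond, C3-C1 drops to a single bond, and C5-C6 drops to a single bond. C9-C3 rises to a double bond. No two atoms that are bonded on the left are parted on the right.

What sits at the reacting atoms? C6 bears the formyl group and C1 bears one hydrogen, and both are stereocentres in the product as drawn. C4 and C5 each bear two hydrogens on the right.

A reaction energy here is the product side's energy less the reactant side's, taken between the reactant and the product, each at its lowest located minimum; everything here is at B3LYP-D3(BJ)/def2-SVP in the gas phase, the geometries and harmonic frequencies too; the class is one in which one molecule becomes another. In electronic energy the reaction energy is -31.3 kcal/mol, with zero-point energy -27.5 kcal/mol: this step's correction comes to +3.8 kcal/mol. Every vibration keeps some energy even at absolute zero, its zero-point energy; the number of molecules stays the same, so no free motion is traded for vibration: the correction comes from vibrations that have grown stiffer or softer. Leaving the class aside and counting all 14,077 computed steps in which one molecule becomes another, none larger than 26 non-hydrogen atoms, 0.0 kcal/mol is the median correction, and from -0.9 kcal/mol to +1.8 kcal/mol lie four in five; a step of an unknown class can go by its electronic reaction energy alone, give or take 1.8 kcal/mol. +4.1 kcal/mol is the median correction of 360 counted steps of this one class; four in five of them lie from +3.6 kcal/mol to +4.6 kcal/mol; this step's own correction lies inside that range. For a further step of the class: add 4.1 kcal/mol to its electronic reaction energy to obtain the one with zero-point energy; margin 0.5 kcal/mol, that range's farthest reach from its median; what the margin covers is the correction's spread, not the error of a reaction energy. Worked on this step, the rule by the count of molecules keeps -31.3 kcal/mol; computed: -27.5 kcal/mol; 3.8 kcal/mol apart, outside the count's margin of 1.8 kcal/mol. Worked with the class's median, -31.3 kcal/mol plus 4.1 kcal/mol comes to -27.2 kcal/mol, 0.3 kcal/mol from the computed -27.5 kcal/mol, inside the class's margin of 0.5 kcal/mol; of the two the class's rule lands nearer.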